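The question: for the step `Fc1cc(F)cc([C:5]([CH:10]=[C:9]=[O:8])=[O:7])c1.[CH:2]#[CH:3]>>Fc1cc(F)cc(-[c:5]2[cH:10][c:9](=[O:8])[cH:3][cH:2][o:7]2)c1`, how long are the two forming bonds at the transition state, where along the path does that transition state stand, and how high is the barrier?

At first sight of the structures the forecaster pictured a four-atom chain running from the carbonyl oxygen O7 through C5 and C10 to the central ketene carbon C9, with the alkyne supplying C2 and C3. As drawn, from left to right, this step is a [4+2] cycloaddition of an alpha-oxoketene with an alkyne to a 4H-pyran-4-one. Partner A is `[O:8]=[C:9]=[CH:10][C:5](=[O:7])c1cc(F)cc(F)c1`, which bears C5, O7, O8, C9 and C10, and partner B is `[CH:2]#[CH:3]`, which bears C2 and C3. The drawn product holds a six-membered ring with one oxygen among its atoms. Two bonds form in this step, O7-C2 and C9-C3. C10 carries one hydrogen and links C5 to C9. C5 keeps the difluorophenyl group, and O8 stays on C9 outside the new ring. C2 and C3 each carry one hydrogen and are joined by a triple bond in the alkyne.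

The forecaster reasoned that the central ketene carbon C9 would be the most electrophilic site in the molecule, and that the conjugated aryl ketone would sharpen it further. The forecaster argued that attack of the alkyne carbon C3 on C9 should lead. The forecaster judged that the carbonyl oxygen O7 would be a weak nucleophile toward an unactivated alkyne carbon, so O7-C2 should lag. C9-C3 was expected to be the shorter of the two at the transition state, and O7-C2 should still be the long contact. The forecaster assumed that the difluorophenyl group would withdraw electron density from the ketone and make the chain more electrophilic. The alkyne, however, would bring no activating substituent and a strong, unpolarized pi bond. The forecaster concluded that distorting the linear alkyne and the ketene should carry a price. It guessed a figure for the barrier above the encounter complex from that price. The product ring should be strongly stabilized and the step clearly exothermic. The leading bond should be well on its way and the trailing bond should have only begun. The forecaster concluded from this that the transition state would be central, midway along the path.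

The path runs in one stage. The geometry of the saddle point comes next. In the optimised structure the calculation finds C9-C3 measuring 2.07 Å at the transition state. The forecast of 2.05 Å for C9-C3 came out 0.02 Å too short, which counts as a hit. The other new contact comes out with O7-C2 measuring 2.19 Å. The forecast of 2.65 Å for O7-C2 came out 0.46 Å too long. The ring of the product then has C9-C3 measuring 1.47 Å at the product end of the path and O7-C2 measuring 1.35 Å.

How far have the bonds come at the saddle point? Charges are IAO charges and bond orders are Wiberg bond orders in the IAO basis, at B3LYP-D3(BJ)/def2-SVP. For the forming bonds, the bond order of C9-C3 at the transition state, 0.33, is larger than that of O7-C2, 0.19. The framework of the chain shows a C5-C10 bond order of 1.22 at the transition state, a C10-C9 bond order of 1.43 and an O7-C5 bond order of 1.58. The alkyne unit carries a C2-C3 bond order of 2.54, and the ketene end carries an O8-C9 bond order of 1.96. Set against the two ends of the path, C9-C3 has made 31% of its change in bond order, and O7-C2 has made 16% of its change in bond order. On average the two forming bonds stand at 24% of their change in bond order, and the calculation puts a synchronicity of 0.69 at the transition state beside it. The blind forecast that the transition state would be central does not hold: this is an early transition state.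

On the frontier orbitals, the gap from the HOMO of partner A to the LUMO of partner B at B3LYP-D3(BJ)/def2-SVP, 8.2 eV, is larger than the gap from the HOMO of partner B to the LUMO of partner A at B3LYP-D3(BJ)/def2-SVP, 5.7 eV.

That leaves the energy. Barriers are counted from the complex of the two partners; unless something else is named they are given in electronic energy with zero-point energy, in the gas phase, at ωB97M-V/def2-TZVP//B3LYP-D3(BJ)/def2-SVP. Across the whole step, the computed balance comes to a -48.3 kcal/mol reaction energy in electronic energy with zero-point energy between the minima at the two ends of the path at ωB97M-V/def2-TZVP//B3LYP-D3(BJ)/def2-SVP in the gas phase. Next comes the cost of reaching the saddle point, split by partner. The electronic distortion energy of partner B at B3LYP-D3(BJ)/def2-SVP in the gas phase, 7.9 kcal/mol, is smaller than that of partner A, 16.2 kcal/mol. Now the barrier, method by method. With the saddle point and the minima on both sides kept as optimised at B3LYP-D3(BJ)/def2-SVP, the barrier in electronic energy with zero-point energy above the complex of the two partners in the gas phase comes to 20.0 kcal/mol at B3LYP-D3(BJ)/def2-SVP, 21.6 kcal/mol at B3LYP-D3(BJ)/def2-TZVP, 23.5 kcal/mol at M06-2X/6-31G(d), 25.8 kcal/mol at ωB97X-D/6-311+G(d,p) and 26.0 kcal/mol at ωB97M-V/def2-TZVP. The blind forecast of 26.0 kcal/mol for the barrier in electronic energy with zero-point energy above the complex of the two partners at ωB97M-V/def2-TZVP//B3LYP-D3(BJ)/def2-SVP in the gas phase came out exactly right, which counts as a hit.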